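The reactant `CC(=O)O[CH2:6][C:5]1([N+:1](=[O:9])[O-:2])CCCC1` contains a five-membered carbon ring and an ester group. One ring carbon, C5, bears a nitro group through N1 and is also bonded to the methylene carbon C6, which stands outside the ring. C6 carries the ester oxygen and two hydrogens, one of them named H6. O2 and O9 are the two oxygens on N1; as drawn, N1 bears the formal positive charge and O2 the formal negative charge. The step as drawn is `CC(=O)O[CH2:6][C:5]1([N+:1](=[O:9])[O-:2])CCCC1>>CC(=O)O[CH:6]=[C:5]1CCCC1.[N:1](=[O:9])[OH:2]`. As drawn, from left to right, this step is a five-centre loss of nitrous acid from a nitroalkane. Comparing the two sides, H6-O2 forms, and H6-C6 and C5-N1 break. C6-C5 rises to a double bond. The hydrogen H6 passes from C6 to O2, and the nitrogen leaves C5 with both of its oxygens. How far has each of these bonds come at the saddle point? Does an intermediate lie on the path? How high is the climb, and where does the step end?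

The starting geometry has H6-C6 at 1.10 Å at the reactant end of the path and C5-N1 at 1.55 Å. The optimised saddle point, a structure with a single imaginary frequency of 1267i cm-1, has 1.28 Å for H6-O2 and 1.34 Å for H6-C6 and 2.39 Å for C5-N1 at the transition state. Bond orders are Wiberg bond orders in the IAO basis and charges are IAO charges, at B3LYP-D3(BJ)/def2-SVP. The same structure carries an H6-O2 bond order of 0.40 at the transition state, an H6-C6 bond order of 0.44 and a C5-N1 bond order of 0.16. For the two bonds to the migrating hydrogen, along the path H6-C6 and H6-O2 change together, and at the transition state, H6-C6 and H6-O2 are about equally far along. Turning to the bond between carbon and nitrogen, C5-N1 has covered 81% of the way to its product bond order at the transition state, and H6-C6 has covered 55% of the way to its product bond order. Which of the three bonds move in the imaginary mode? In the calculation, H6-O2 makes up 50% of the stretching of the three forming and breaking bonds in the imaginary mode, H6-C6 makes up 50% of the stretching of the three forming and breaking bonds in the imaginary mode, and C5-N1 makes up 0% of the stretching of the three forming and breaking bonds in the imaginary mode.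

How do the charges on N1 and H6 change on the way to the saddle point? The nitrogen carries 0.54 e on N1 at the reactant end of the path and 0.24 e on N1 at the transition state. The migrating hydrogen carries 0.16 e on H6 at the reactant end of the path and 0.28 e on H6 at the transition state.

Where does the saddle point lie between the two ends? The path runs in one stage, and the transition state is late. In terms of bond order, on average the three forming and breaking bonds stand at 62% of their change in bond order at the transition state.

Now the energies. Energies are given in electronic energy at ωB97X-D/def2-SVP//B3LYP-D3(BJ)/def2-SVP in the gas phase and a barrier is counted from the reactant at its lowest located minimum, unless something else is named. The calculation gives a 49.3 kcal/mol barrier in electronic energy above the reactant at its lowest located minimum at ωB97X-D/def2-SVP//B3LYP-D3(BJ)/def2-SVP in the gas phase. The step ends at a 27.9 kcal/mol reaction energy in electronic energy between the separate, relaxed molecules of the two sides at ωB97X-D/def2-SVP//B3LYP-D3(BJ)/def2-SVP in the gas phase.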